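Read off the drawing, a methyl group, two fluorines and a furan ring stand on or next to the reacting atoms of `C[N+:5]([B-:6](F)(F)[CH2:3][C:9](c1ccoc1)=[CH2:4])=[CH2:2]>>C[N:5]([B:6](F)F)[CH2:2][CH2:4][C:9](c1ccoc1)=[CH2:3]`. The step drawn here, read from left to right, is a transfer of the allyl group from boron to the imine carbon within the adduct of an allylborane with an imine, over a ring of six, giving an aminoborane. In the reactant `[CH2:4]=[C:9]([CH2:3][B-:6](F)(F)[N+:5](=[CH2:2])C)c1ccoc1`, N5 bears the methyl group, a double bond to the methylene carbon C2, a single bond to B6 and a formal positive charge. B6 bears the two fluorines, the methylene carbon C3 and a formal negative charge. C3 is joined to C9, and C9 bears the furan ring and a double bond to the terminal methylene carbon C4. The furan ring is attached through a ring carbon that is not bonded to its oxygen. In the step, C3-B6 breaks and C4-C2 forms. C4-C9 drops to a single bond, C9-C3 rises to a double bond, and N5-C2 drops to a single bond. In the product `[CH2:3]=[C:9]([CH2:4][CH2:2][N:5](C)[B:6](F)F)c1ccoc1`, C2 is a methylene carbon between N5 and C4, C3 is a terminal methylene carbon on C9, and B6 is bound to two fluorines and N5 alone; neither B6 nor N5 bears a formal charge. Barriers from the reactant at its lowest located minimum, in electronic energy, in the gas phase, on geometries optimised at B3LYP-D3(BJ)/def2-SVP. This step's barrier is 3.6 kcal/mol at B3LYP-D3(BJ)/def2-SVP and 6.9 kcal/mol at ωB97M-V/def2-TZVP: it moves by +3.3 kcal/mol. The moves of 192 steps computed alike in its class have the median +3.8 kcal/mol; the middle eight tenths reach from +2.8 kcal/mol to +4.7 kcal/mol: this step lies inside that span. For a next step computed alike, put the ωB97M-V/def2-TZVP barrier at the B3LYP-D3(BJ)/def2-SVP barrier plus the class's median, allowance 1.0 kcal/mol: of the steps counted, eight of ten or more bear that out. Taken as it is, this step's barrier at B3LYP-D3(BJ)/def2-SVP misses the one at ωB97M-V/def2-TZVP by 3.3 kcal/mol; after the median is added the sum, 7.4 kcal/mol, stands 0.5 kcal/mol away, within the allowance. This step is itself among the 192 steps counted.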